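What can be read off the drawn reactant `[H]/N=[CH:8]\[C@H:5](N)N[C:4](O)=[O:1]`? C5 is a saturated carbon that carries an amino group, the imine carbon C8 and a nitrogen. That nitrogen is bonded to C4, the carbon of a carbamic acid group, which bears a hydroxyl group and the doubly bonded oxygen O1. C8 itself is bonded to C5, to one hydrogen and, by a double bond, to its imine nitrogen.

Which bonds have to change to give the product `[H]/N=[CH:8]\[O:1][C@@:4]1(O)N[C@H:5]1N`? C5-C8 breaks. C8-O1 forms, so the imine carbon sits on oxygen in the product. C5-C4 forms, and with the nitrogen between these two carbons a ring of three atoms closes. C4-O1 drops to a single bond. The reacting atoms C5, C8, O1 and C4 make up a ring of four atoms at the transition state.

What would one expect from these structures alone? The forecaster reasoned that the amino group and the neighbouring nitrogen should let C5 tolerate a loss of electron density as its bond to C8 stretches. It reasoned that C8 could take up surplus density through its double bond to nitrogen. The forecaster judged O1 to be a weak nucleophile toward a migrating carbon, so it expected the new contact to C8 to remain long. The breaking bond was expected to be stretched further than that contact, and it should have lost a greater share of its order than the forming bond had won. For the cost, the forecaster argued that a strong carbon-carbon bond has to be given up, that a three-membered ring has to be made and that the cyclic arrangement would be tight.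

How long are the changing bonds at the saddle point? The calculation gives C5-C4 at 1.80 Å and C8-O1 at 1.88 Å and C5-C8 at 2.30 Å at the transition state. On the breaking bond: the forecast of 2.15 Å for C5-C8 was 0.15 Å too short, which counts as a hit. On the new contact to oxygen: the forecast of 2.05 Å for C8-O1 was 0.17 Å too long.

How far has each bond come? A word on the measure is needed here: the bond orders are of Wiberg's kind, in the IAO basis and the charges are IAO charges, at B3LYP-D3(BJ)/def2-SVP on the data set's geometries. On the breaking bond, C5-C8 has made 78% of its change in bond order at the transition state. For the two forming bonds, C5-C4 has made 48% of its change in bond order, and C8-O1 has made 33% of its change in bond order. On the bond that breaks and the bond to oxygen: the blind forecast that C5-C8 would be further along than C8-O1 at the transition state holds: at the transition state, C5-C8 is further along than C8-O1. The carbonyl bond is described in the calculation by a C4-O1 bond order of 1.20 at the transition state.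

Where does the saddle point stand between the two sides? Over the three bonds, the three forming and breaking bonds have made 53% of their change in bond order on average, and this is a central transition state. The spread among the bonds is expressed in the calculation by a synchronicity of 0.76 at the transition state.

Where does the charge sit among the four reacting atoms? The calculation puts 0.53 e on C4 at the transition state and -0.54 e on O1, beside 0.18 e on C8.

How high is the barrier? For the energies, what follows is electronic energy at B3LYP-D3/TZVP in the gas phase wherever nothing else is named, with each barrier counted from the reactant as the data set optimised it on its own. The energies are the RGD1 data set's own, at B3LYP-D3/TZVP; the set assigned the saddle point to this reaction with a trained classifier and reports no path followed from it at a DFT level; bond orders and charges are ours, at B3LYP-D3(BJ)/def2-SVP on the data set's geometries. The calculation gives a 112.5 kcal/mol barrier in electronic energy at B3LYP-D3/TZVP in the gas phase (above the reactant as the data set optimised it on its own). On this height: the blind forecast of 52.0 kcal/mol for the barrier in electronic energy at B3LYP-D3/TZVP in the gas phase (above the reactant as the data set optimised it on its own) was 60.5 kcal/mol too low.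

How do the two sides compare? The calculation gives a reaction energy in electronic energy at B3LYP-D3/TZVP in the gas phase (between the molecules of the two sides, each as the data set optimised it on its own) that comes to 49.5 kcal/mol. For the way back it gives a reverse barrier in electronic energy at B3LYP-D3/TZVP in the gas phase (above the product as the data set optimised it on its own) that comes to 63.0 kcal/mol.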